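We stand at the board and start with what the drawing gives us: `C[C:6]#[N+:4][O-:8].O=[N+]([O-])c1ccc([N:3]=[C:7]=O)cc1>>C[c:6]1[n:4][o:8][c:7](=O)[n:3]1-c1ccc([N+](=O)[O-])cc1`. On the left, C6 carries a methyl group and is triple-bonded to N4, and N4 is bonded to O8; the formal positive charge sits on N4 and the formal negative charge on O8. In the other molecule, N3 carries a benzene ring with a nitro group para to it, and N3 is double-bonded to C7, which in turn is double-bonded to a further oxygen. As drawn, from left to right, this step is a 1,3-dipolar cycloaddition of a nitrile oxide to an isocyanate. Two bonds form, C6-N3 and O8-C7. Let us read the right-hand side of the arrow atom by atom. The molecule on the right holds a ring of five atoms. That ring runs through C6, N4, O8, C7 and N3. C6 still carries its methyl group, N3 still carries its benzene ring, and C7 still carries the further oxygen. The methyl group and the nitro group take part in neither new bond. Formal charges remain on the right only in the nitro group.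

Now for the walk along the path, with our terms on the board: the level is B3LYP-D3(BJ)/def2-SVP in the gas phase, the energies are given in electronic energy and a barrier is counted from the complex of the two partners, unless something else is named, and the bond orders are of Wiberg's kind, in the IAO basis. We keep our eyes on two pairs of atoms, C6 with N3 and O8 with C7. The point at 23% of the stretch of the path in which the bonds change has an electronic energy at B3LYP-D3(BJ)/def2-SVP in the gas phase of 24.4 kcal/mol above the complex of the two partners, with 2.40 Å for C6-N3 (bond order 0.09), 2.05 Å for O8-C7 (0.23).

Where does the transition state lie? 37% of the stretch of the path in which the bonds change lies before the transition state. And how high does it stand? The saddle point carries a 26.6 kcal/mol barrier in electronic energy above the complex of the two partners at B3LYP-D3(BJ)/def2-SVP in the gas phase. Next to that barrier we set a 25.1 kcal/mol barrier in electronic energy above the complex of the two partners at ωB97M-V/def2-TZVP//B3LYP-D3(BJ)/def2-SVP in the gas phase. Is this transition state early or late? Early or late is judged here by the bond orders: on average the two forming bonds have come 26% of their way at the transition state (early under 40%, late over 60%), which makes it early; the place on the way, in per cent of the stretch, is a second measure. The path has a single stage.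

Now we look again at the same two pairs, C6 with N3 and O8 with C7, on the other side of the transition state. The point at 97% of the stretch of the path in which the bonds change has an electronic energy at B3LYP-D3(BJ)/def2-SVP in the gas phase of 26.0 kcal/mol below the complex of the two partners, with 1.53 Å for C6-N3 (bond order 1.02), 1.39 Å for O8-C7 (0.99). The point at 97% of that stretch is not the path's end: its energy stands 12.8 kcal/mol above the minimum at the product end of the path. The calculation gives a reaction energy of -38.8 kcal/mol in electronic energy between the minima at the two ends of the path at B3LYP-D3(BJ)/def2-SVP in the gas phase.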